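`O=[C:5]=[CH:4]/[CH:3]=[CH:2]\[CH:7]=[CH:1]/OC(F)(F)F`

Let us begin with the bonds, and with C5-C1 above all, in the reaction as drawn: `O=[C:5]=[CH:4]/[CH:3]=[CH:2]\[CH:7]=[CH:1]/OC(F)(F)F>>O=[C:5]1[CH:4]=[CH:3][CH:2]=[CH:7][C@@H:1]1OC(F)(F)F`. What has to be made? C5-C1 is the new bond, and it joins the two ends of the open chain. The product has a ring of six atoms. What has to be broken? No bond is lost outright, but you do have to redraw the chain. Walk along it: C5-C4 drops to a single bond, C4-C3 rises to a double bond, C3-C2 drops to a single bond, C2-C7 rises to a double bond, and C7-C1 drops to a single bond. As drawn, from left to right, this step is a six-electron ring closure of a dienylketene to a cyclohexa-2,4-dienone.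

What sits at the two ends? C5 is the ketene carbon, bonded to oxygen and to C4, and it carries no hydrogen. C1 carries one hydrogen and the oxygen of the trifluoromethoxy group, and in the product it has four single bonds.

That leaves you with some open questions. How long is the new bond at the transition state? How far has it come, and what has happened along the chain? Does charge shift at the two ends? How high is the climb, and where does the step end?

Take the length. The optimised saddle point has C5-C1 measuring 2.15 Å at the transition state, and for comparison the ring has C5-C1 measuring 1.55 Å at the product end of the path. How far has the bond come? The bond orders are of Wiberg's kind, in the IAO basis and the charges are IAO charges, at B3LYP-D3(BJ)/def2-SVP. The calculation assigns C5-C1 with a bond order of 0.35 at the transition state. C5-C1 has made 37% of its change in bond order. This is an early transition state. The path has a single stage.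

And the chain? The chain at the transition state has C5-C4 with a bond order of 1.37 at the transition state, C3-C2 with a bond order of 1.43 and C7-C1 with a bond order of 1.42. Its other two links show C4-C3 with a bond order of 1.39 and C2-C7 with a bond order of 1.38.

What about charge at the ends of the new bond? At one end you find a charge of 0.45 e on C5 at the reactant end of the path and a charge of 0.39 e on C5 at the transition state. At the other end stand a charge of 0.02 e on C1 at the reactant end of the path and a charge of -0.03 e on C1 at the transition state.

Now for the energy. What follows is electronic energy at ωB97M-V/def2-TZVP on geometries from B3LYP-D3(BJ)/def2-SVP in the gas phase wherever nothing else is named, with each barrier counted from the minimum at the reactant end of the path. For this closure the computed path has a barrier in electronic energy above the minimum at the reactant end of the path at ωB97M-V/def2-TZVP//B3LYP-D3(BJ)/def2-SVP in the gas phase that comes to 21.8 kcal/mol. And where does the step end? It closes with a reaction energy of -22.5 kcal/mol in electronic energy between the minima at the two ends of the path at ωB97M-V/def2-TZVP//B3LYP-D3(BJ)/def2-SVP in the gas phase.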